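We start at the metal, and the groups next to it stand in this step: `[Rh+2:6]<-1<-2<-3<-4(<-[cH]5[cH-]1[cH]2[cH]3[cH]54)(<-[n:2]1c(cc(-c2cccc(c2)O)cc1-c1[cH:1]ccs1)-c1ccc(cc1)Cl)[O:5]C(=[O:4])C>>[Rh+2:6]<-1<-2<-3<-4<-5(<-[cH]6[cH]1[cH-]4[cH]2[cH]63)(<-[O:5]=C([OH:4])C)[c:1]1c(-c2[n:2]5c(-c3ccc(cc3)Cl)cc(-c3cc(O)ccc3)c2)scc1`. An arrow in the drawing marks a ligand atom that lends electrons to the metal, and neighbouring carbons with arrows are held side-on as one unit. At the start Rh6 bears cyclopentadienyl and acetate. N2 of a pyridine sits on the metal as well, and that pyridine also carries a chlorophenyl group, a hydroxyphenyl group and, on the carbon beside N2, a thiophene whose ring carbon C1 bears H1. The energies and coordinates are those of OrbMol v2, which is a neural network potential. On the acetate, O5 sits on Rh6 while O4 hangs free on the same carbon. At the start C1 touches Rh6, though the drawing shows no bond. By the drawing, Rh6-C1 and H1-O4 form, and C1-H1 breaks. The change drawn is a metalation of an aromatic carbon by rhodium, with the proton passed to a bound carboxylate. The complex is a singly charged cation, taken without a counterion. This is one step of the cycle, from a complex treated as formed. Opening the carboxylate chelate comes before this step and is not in the barrier.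

The forecaster saw a note on the starting form, the drawing and the kind of step, and no number. It took the cationic half-sandwich centre with its unsubstituted cyclopentadienyl ring to be more electrophilic than a permethylated analogue, and it reasoned that N2 already held the thiophene beside the metal, with the costly opening of the acetate and the approach of the ring paid for. What remained, it judged, was a short proton shift from C1 to the free oxygen O4 while O5 stayed on the metal, an easy kind of transfer helped by the electron-rich thiophene carbon, with some strain as the thiophene turned toward the plane of the pyridine, and it settled on a modest barrier. For the end it weighed the new rhodium-to-aryl bond and the acetic acid held through its carbonyl oxygen against the lost anionic oxygen donor and the lost carbon-hydrogen bond, and it called the step mildly downhill, helped by a relaxed chelate and by what it mistook for charge neutralisation at the metal, where in fact one anionic donor replaces another and the formal charge stays the same. At the transition state it pictured the bond from Rh6 to C1 almost formed, only slightly longer than at the end, and C1-H1 clearly stretched, with the proton about midway to O4 but still nearer carbon, a slightly early transfer.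

Now we put the calculation on the board. OrbMol v2 imitates ωB97M-V/def2-TZVPD, and a small network trained at that level on similar steps corrected the electronic energies. Zero-point energy is missing from the electronic energies, while a hydrogen moves in this step. Barriers start from the first minimum, in gas-phase electronic energy. The calculation finds a 10.1 kcal/mol barrier. The barrier is that of one starting conformer. The guess for the barrier, 9.0 kcal/mol, came out 1.1 kcal/mol too low. The step ends 9.2 kcal/mol below its start. The guess of -4.0 kcal/mol for end minus start was 5.2 kcal/mol too high.

What happens to the chelate during all this? At the transition state Rh6-N2 is 2.12 Å; it is 2.10 Å before the step and 2.14 Å after the step. The angle N2-Rh6-C1 is 80° at the saddle point and 79° after the step. And the oxygen on the metal? Rh6-O5 is 2.04 Å before the step, 2.08 Å at the transition state and 2.15 Å after the step. The angle O5-Rh6-C1 is 97° at the saddle. How far has the metal come toward the thiophene carbon? Rh6-C1 goes from 2.48 Å before the step to 2.19 Å at the transition state and to 2.01 Å after the step. The guess for Rh6-C1 at the saddle, 2.15 Å, came out 0.04 Å too short. Where does the proton stand along its path? Before the step C1-H1 is 1.08 Å, at the saddle point 1.26 Å. H1-O4 passes from 1.39 Å in the transition state to 0.98 Å after the step. At the saddle point the angle C1-H1-O4 comes to 170°. The guess for C1-H1 at the saddle, 1.32 Å, proved 0.06 Å too long.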